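`CC(C)(C)[N+:4](=[CH2:7])[O-:6].N#C[C:9](C#N)=[CH2:1]`

Four members, one variable. What sits on the reacting atoms, as drawn: C7 is a bare methylene end, carrying only hydrogens, and it is double-bonded to N4, which holds a formal plus charge and is joined to O6 with its formal minus charge. N4 also carries the group that varies. In the tert-butyl member this reads `CC(C)(C)[N+:4](=[CH2:7])[O-:6]`. The other molecule stays the same throughout, `N#C[C:9](C#N)=[CH2:1]`: C1 is again a bare methylene end, and C9, at the other end of the double bond, carries two cyano groups.

The whole change, with the tert-butyl member as the sample, is `CC(C)(C)[N+:4](=[CH2:7])[O-:6].N#C[C:9](C#N)=[CH2:1]>>CC(C)(C)[N:4]1[CH2:7][C:9](C#N)(C#N)[CH2:1][O:6]1`. Two bonds form, C7-C9 and O6-C1. C7-N4 drops to a single bond, and C9-C1 drops to a single bond. N4-O6 is drawn as a single bond on both sides. At the transition state the reacting atoms form a ring of five atoms: N4, C7, C9, C1 and O6. In the product C9 is a ring carbon bonded to C7 and C1, still with both cyano groups, and O6 stays bonded to N4.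

Now what differs. `[CH2:7]=[N+:4]([O-:6])C(C)(C)C` has a tert-butyl group on N4, `[CH2:7]=[N+:4]([O-:6])c1ccccc1` a phenyl group, `[CH2:7]=[N+:4]([O-:6])CC` an ethyl group and `C=CC[N+:4](=[CH2:7])[O-:6]` an allyl group. Every one of these joins N4 through a carbon, and that carbon is two bonds from C7 and two bonds from O6. The variation therefore sits directly on an atom of the forming ring, while C7, C9, C1 and O6 carry the same groups in all four members. Sorting by the attaching carbon gives three groups of members. Ethyl and allyl both join through a methylene. Tert-butyl joins through a carbon with three methyl groups on it. Phenyl joins through a ring carbon. The allyl group also holds a carbon-carbon double bond of its own, which is in none of the bonds that change.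

Open questions for these notes. How high is the barrier for each member? Does the reaction energy shift from group to group? At the saddle point, which of the two new bonds has come further, and does that share move with the group on N4?

Energies now. Convention for all of them: unless something else is named, an energy here is an electronic energy at ωB97M-V/def2-TZVP on geometries from B3LYP-D3(BJ)/def2-SVP in the gas phase, and a barrier is counted from the separated molecules. Start with the two groups that stand apart in their attaching carbon: the barrier in electronic energy above the separated molecules at ωB97M-V/def2-TZVP//B3LYP-D3(BJ)/def2-SVP in the gas phase for the tert-butyl member, -2.7 kcal/mol, and that for the phenyl member, -2.0 kcal/mol, are about the same. For the pair joined through a methylene, the barrier in electronic energy above the separated molecules at ωB97M-V/def2-TZVP//B3LYP-D3(BJ)/def2-SVP in the gas phase for the allyl member, -3.1 kcal/mol, is lower than that for the ethyl member, -1.8 kcal/mol. Across all four members the calculation gives a range of 1.3 kcal/mol between the lowest and the highest value of the barrier in electronic energy above the separated molecules at ωB97M-V/def2-TZVP//B3LYP-D3(BJ)/def2-SVP in the gas phase in the series.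

What about the reaction energy? Closing the ring to `CC(C)(C)[N:4]1[CH2:7][C:9](C#N)(C#N)[CH2:1][O:6]1` comes with a reaction energy of -31.4 kcal/mol in electronic energy between the separate, relaxed molecules of the two sides at ωB97M-V/def2-TZVP//B3LYP-D3(BJ)/def2-SVP in the gas phase for the tert-butyl member. The phenyl ring stays on N4 in `N#CC1(C#N)CON(c2ccccc2)C1`, and here the calculation has a reaction energy of -34.5 kcal/mol in electronic energy between the separate, relaxed molecules of the two sides at ωB97M-V/def2-TZVP//B3LYP-D3(BJ)/def2-SVP in the gas phase for the phenyl member. The ring of `CCN1CC(C#N)(C#N)CO1` goes with a reaction energy of -31.8 kcal/mol in electronic energy between the separate, relaxed molecules of the two sides at ωB97M-V/def2-TZVP//B3LYP-D3(BJ)/def2-SVP in the gas phase for the ethyl member. For `C=CCN1CC(C#N)(C#N)CO1`, with its double bond untouched, the value is a reaction energy of -32.7 kcal/mol in electronic energy between the separate, relaxed molecules of the two sides at ωB97M-V/def2-TZVP//B3LYP-D3(BJ)/def2-SVP in the gas phase for the allyl member.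

On to the saddle points themselves. The bond orders are of Wiberg's kind, in the IAO basis and the charges are IAO charges, at B3LYP-D3(BJ)/def2-SVP. How far has the new bond at oxygen come in each member? In rising order of the share of its change in bond order that O6-C1 has made at the transition state: the phenyl member, 53%; the allyl member, 59%, and the ethyl member, 60%, and the tert-butyl member, 64%, about the same. And the new bond between the two carbons? C7-C9 has covered 24% of the way to its product bond order at the transition state of the tert-butyl member, and C7-C9 has covered 23% of the way to its product bond order at the transition state of the phenyl member. C7-C9 has covered 23% of the way to its product bond order at the transition state of the ethyl member, and C7-C9 has covered 23% of the way to its product bond order at the transition state of the allyl member. How do the two new bonds compare within one structure? O6-C1 is further along than C7-C9 at the transition state of the tert-butyl member, and O6-C1 is further along than C7-C9 at the transition state of the phenyl member. O6-C1 is further along than C7-C9 at the transition state of the ethyl member, and O6-C1 is further along than C7-C9 at the transition state of the allyl member.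

Where on the path does each saddle point stand? The transition state of the tert-butyl member is central, the transition state of the ethyl member is central, and the transition state of the allyl member is central. The transition state of the phenyl member is early.

How wide is the gap between the two carbons? The optimised structures have a C7-C9 distance of 2.42 Å at the transition state of the tert-butyl member and a C7-C9 distance of 2.45 Å at the transition state of the ethyl member. Beside those stand a C7-C9 distance of 2.45 Å at the transition state of the phenyl member and a C7-C9 distance of 2.46 Å at the transition state of the allyl member.

Now charge, one atom at a time. Start at O6, which is bonded to N4 and takes up a new bond to C1. The calculation sets O6 with a charge of -0.37 e at the transition state of the phenyl member beside O6 with a charge of -0.34 e at the transition state of the tert-butyl member. Next to those come O6 with a charge of -0.35 e at the transition state of the ethyl member and O6 with a charge of -0.35 e at the transition state of the allyl member. Then the carbon with the two cyano groups. The saddle points hold C9 with a charge of -0.18 e at the transition state of the phenyl member and C9 with a charge of -0.21 e at the transition state of the tert-butyl member. The remaining two structures have C9 with a charge of -0.20 e at the transition state of the ethyl member and C9 with a charge of -0.20 e at the transition state of the allyl member.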